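`C[C:5]1(C)[O:6][CH:7]=[C:8]1C=O>>C[C:5](C)=[C:8](C=O)[CH:7]=[O:6]`

`C[C:5]1(C)[O:6][CH:7]=[C:8]1F>>C[C:5](C)=[C:8](F)[CH:7]=[O:6]`

Each of the two reactions drawn here, read from left to right, is a four-electron ring opening of a 2H-oxete.

The single change between the two structures is the group on C8: the formyl member carries a formyl group there, the fluoro member a fluorine atom. C8 is itself a reacting atom, and the changed group stands directly on it. Each reactant is a four-membered ring of three carbon atoms and one oxygen atom. In both, C5 bears two methyl groups and is bonded to O6 and C8; O6 is bonded to C7, and C7 is joined to C8 by a double bond. The bond that breaks in both members is O6-C5, and no bond forms between atoms not already joined. O6-C7 rises to a double bond, C8-C5 rises to a double bond, and C7-C8 drops to a single bond. Each product is open-chain: C7 is an aldehyde carbon with O6 as its oxygen, and C8 retains its group. The formyl member gives a dialdehyde, the fluoro member a fluorinated unsaturated aldehyde.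

The two barriers have the same kind of zero: the reactant at its lowest located minimum; no structure is optimised anew for either level: the geometries are those of B3LYP-D3(BJ)/def2-SVP; the numbers compared are electronic energies in the gas phase; no lower barrier is named where the two lie within 1.0 kcal/mol. The formyl member comes to a barrier of 18.9 kcal/mol at B3LYP-D3(BJ)/def2-SVP, the fluoro member to one of 25.7 kcal/mol, a gap of 6.8 kcal/mol with the formyl member as the lower. At ωB97M-V/def2-TZVP the barrier is 22.6 kcal/mol for the formyl member and 29.6 kcal/mol for the fluoro member; the gap is 7.0 kcal/mol, and the lower barrier is the formyl member's. The formyl member's barrier moves by +3.7 kcal/mol from B3LYP-D3(BJ)/def2-SVP to ωB97M-V/def2-TZVP, the fluoro member's by +3.9 kcal/mol; the fluoro member's barrier less the formyl member's makes a gap of +6.8 kcal/mol before the change and of +7.0 kcal/mol after, a move of 0.2 kcal/mol. Across 368 counted pairs of 264 reactions in this class, 3.5 kcal/mol is the median size of a barrier's move and 0.3 kcal/mol that of a gap's; eight of ten gaps move by 1.5 kcal/mol or less; 296 of the pairs have a gap that is called at B3LYP-D3(BJ)/def2-SVP: at ωB97M-V/def2-TZVP the order is kept in 279 of these, turned round in none and too close to call in 17; this pair is one of those counted. As for a further pair of this class, the gap at ωB97M-V/def2-TZVP is usually found within 1.5 kcal/mol of the gap at B3LYP-D3(BJ)/def2-SVP; against a gap's 0.3 kcal/mol, a barrier's own median move is 3.5 kcal/mol: twice as much or more; none of these numbers says how accurate either level is. Here the gap moves by 0.2 kcal/mol, which is within the allowance of 1.5 kcal/mol; the pair's order holds: the formyl member has the lower barrier at B3LYP-D3(BJ)/def2-SVP and at ωB97M-V/def2-TZVP.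

How often such an estimate holds was counted on some computed cases of the class; for further cases it may hold less often.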